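`C[CH:2](C)[N+:4](C)(CN)[O-:5]`

Notes on this step, groups at the reacting atoms as drawn: C2 is a secondary carbon carrying two methyl groups and one hydrogen, and it sits on N4, in `C[CH:2](C)[N+:4](C)(CN)[O-:5]>>C[CH:2](C)[O:5][N:4](C)CN`. A class here gathers steps in which the same bonds change; in this step a carbon-oxygen bond forms and a carbon-nitrogen bond breaks; its fellow members are steps that start from one molecule, from a public data set, recomputed here. The sorting looks at the changing bonds and at which of them share an atom, at nothing beyond in the molecule; the members hold up to 10 non-hydrogen atoms. The reactant is one neutral molecule with two formal charges in it: N4 is positive, and O5, bonded to N4 alone, is negative. Besides C2 and O5, N4 bears a methyl group and an aminomethyl group, whose primary amino nitrogen stands one carbon away from N4. All four bonds at N4 are drawn single. No ring appears in either drawing. Reactant and product are isomers, with eight non-hydrogen atoms each. Two bonds change, both at C2: C2-N4 breaks and C2-O5 forms. C2 trades the nitrogen for the oxygen attached to that same nitrogen. The product is a neutral molecule with no formal charges: the new C2-O5 bond makes O5 the link between C2 and N4, and N4 now bears three single bonds. Counted from the minimum at the reactant end of the path: electronic energies, gas phase, geometries from B3LYP-D3(BJ)/def2-SVP throughout. 55.2 kcal/mol at B3LYP-D3(BJ)/def2-SVP, 56.6 kcal/mol at ωB97M-V/def2-TZVP: this step's barrier moves by +1.4 kcal/mol between the two. For that change the class's median is +0.6 kcal/mol over 145 steps computed alike; eight of ten lie between -2.4 kcal/mol and +2.8 kcal/mol; this step lies inside that span. The class's median move, +0.6 kcal/mol, is smaller than the allowance, so it is the allowance that counts; what carries over to a next step computed alike is the barrier at B3LYP-D3(BJ)/def2-SVP plus the class's median, with an allowance of 3.0 kcal/mol, as an estimate of the barrier at ωB97M-V/def2-TZVP: eight of ten or more of the counted steps lay inside. Taken as it is, this step's barrier at B3LYP-D3(BJ)/def2-SVP misses the one at ωB97M-V/def2-TZVP by 1.4 kcal/mol; the sum with the median, 55.8 kcal/mol, is 0.8 kcal/mol off, within the allowance. This step belongs to the 145 steps counted.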